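`F/[CH:4]=[CH:2]/[CH2:5][B:6]1OCCO1`

B6-C4 forms and B6-C5 breaks, and you can read both off the reaction as drawn: `F/[CH:4]=[CH:2]/[CH2:5][B:6]1OCCO1>>F[C@@H:4]([CH:2]=[CH2:5])[B:6]1OCCO1`. The step drawn here, read from left to right, is a 1,3-borotropic shift of an allylboron compound.

What is the reactant? It is a chain of three carbons, C4, C2 and C5, with boron on one end. C4 bears a fluorine and one hydrogen, and a double bond joins it to C2, which bears one hydrogen. That double bond is drawn trans: the fluorine on C4 and the C5 on C2 stand across it from each other. C5 is a methylene group, joined by single bonds to C2 and to the boron, B6. And the boron? B6 has three bonds, one to C5 and one to each of two oxygens. Those oxygens are linked through two methylene carbons, so B6 stands in a five-membered ring of one boron, two oxygens and two carbons.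

Which bonds change? B6-C4 forms, a new bond between the boron and the carbon that bears the fluorine. B6-C5 breaks. Along the chain, C5-C2 rises to a double bond and C2-C4 drops to a single bond. Nothing else changes: the fluorine stays on C4, each hydrogen stays on its carbon, and the five-membered ring keeps all its bonds.

What is new in the product? C5 is now the methylene end of a terminal double bond to C2, and C4 is a saturated carbon bearing fluorine, hydrogen, boron and C2. Those are four different groups, so C4 is a stereocentre, and the product is drawn with one configuration there.

In this class one molecule passes through the saddle point; level, geometries and harmonic frequencies: B3LYP-D3(BJ)/def2-SVP; an ideal gas, 298.15 K, 1 atm; barriers count from the reactant at its lowest located minimum. The Gibbs free energy of activation is the electronic barrier plus the changes in zero-point energy and thermal enthalpy, plus the entropy term, which is minus the temperature times the change in entropy. A correction of +1.9 kcal/mol leads from 47.3 kcal/mol in electronic energy to 49.2 kcal/mol in free energy. One molecule keeps its translation and nearly all its rotation: the entropy term alone comes to +3.7 kcal/mol. Four in five of 131 counted reactions of the class show a correction from +1.4 kcal/mol to +4.1 kcal/mol, median +2.8 kcal/mol; here it lies inside that range. What to try on a further reaction of the class: add 2.8 kcal/mol, allow a margin of 1.4 kcal/mol; at least four cases in five stayed inside that. 47.3 kcal/mol plus 2.8 kcal/mol makes 50.1 kcal/mol; computed: 49.2 kcal/mol; the gap, 0.9 kcal/mol, lies inside the margin.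

How often such an estimate holds was counted on some computed cases of the class; for further cases it may hold less often.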